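Question: how high is the barrier of the step `CO[C:8]([O:1][C@@H:5](c1ccncc1)[CH:6]=[CH2:4])=[CH2:2]>>CO[C:8](=[O:1])[CH2:2][CH2:4]/[CH:6]=[CH:5]/c1ccncc1`, and from where and at which level is that barrier counted?

On the left, C8 carries a methoxy group, the oxygen O1 and a double bond to the methylene end C2. O1 leads on to C5, which bears a pyridine ring and C6, and C6 is double-bonded to the methylene end C4. As drawn, C2-C4 forms and O1-C5 breaks. C8-O1 rises to a double bond and C5-C6 rises to a double bond, while C2-C8 drops to a single bond and C6-C4 drops to a single bond.

As drawn, from left to right, this step is a Claisen-type [3,3]-sigmatropic rearrangement of an allyl vinyl or allyl aryl ether, sulfide or amine.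

At the transition state the reacting atoms form a ring of six atoms, lying roughly as in the boat form of cyclohexane.

The forecaster reasoned that the methoxy group on C8 would stabilise the developing carbonyl and bring the barrier below that of a plain allyl vinyl ether. It reasoned that the pyridyl ring on C5 would weaken the O1-C5 bond. The forecaster argued that the boat would suffer eclipsing and lose the staggering of the chair, so its barrier should lie above the chair's. The forecaster expected a strong ester carbonyl, a conjugated arylalkene and a new carbon-carbon sigma bond to make the step run downhill.

Now the energies. What follows is electronic energy at ωB97M-V/def2-TZVP on geometries from B3LYP-D3(BJ)/def2-SVP in the gas phase, with each barrier counted from the reactant at its lowest located minimum, wherever nothing else is named.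

The calculation gives a barrier that comes to 25.2 kcal/mol in electronic energy above the reactant at its lowest located minimum at ωB97M-V/def2-TZVP//B3LYP-D3(BJ)/def2-SVP in the gas phase. The blind forecast of 28.0 kcal/mol for the barrier in electronic energy above the reactant at its lowest located minimum at ωB97M-V/def2-TZVP//B3LYP-D3(BJ)/def2-SVP in the gas phase was 2.8 kcal/mol too high.

A second starting point enters here, and the same saddle point has a barrier that comes to 23.1 kcal/mol in electronic energy above the minimum at the reactant end of the path at ωB97M-V/def2-TZVP//B3LYP-D3(BJ)/def2-SVP in the gas phase.

The level of theory is the next variable, and the barrier in electronic energy above the reactant at its lowest located minimum in the gas phase, always with the saddle point and the minima on both sides as optimised at B3LYP-D3(BJ)/def2-SVP, comes to 19.1 kcal/mol at B3LYP-D3(BJ)/def2-SVP, 19.0 kcal/mol at B3LYP/6-31G(d), 26.1 kcal/mol at M06-2X/def2-TZVP, 26.1 kcal/mol at ωB97X-D/def2-SVP and 25.2 kcal/mol at ωB97M-V/def2-TZVP. Set against the geometry's own level, in electronic energy in the gas phase, the change from B3LYP-D3(BJ)/def2-SVP to B3LYP/6-31G(d)//B3LYP-D3(BJ)/def2-SVP moves the barrier, counted from the reactant at its lowest located minimum, by 0.1 kcal/mol: the two values count as about the same. Next, in electronic energy in the gas phase, the change from B3LYP-D3(BJ)/def2-SVP to M06-2X/def2-TZVP//B3LYP-D3(BJ)/def2-SVP raises the barrier, counted from the reactant at its lowest located minimum, by 7.0 kcal/mol. And in electronic energy in the gas phase, the change from B3LYP-D3(BJ)/def2-SVP to ωB97X-D/def2-SVP//B3LYP-D3(BJ)/def2-SVP raises the barrier, counted from the reactant at its lowest located minimum, by 7.0 kcal/mol.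

The step ends in a -40.5 kcal/mol reaction energy in electronic energy between the minima at the two ends of the path at ωB97M-V/def2-TZVP//B3LYP-D3(BJ)/def2-SVP in the gas phase. The path also has a -41.2 kcal/mol reaction energy in electronic energy between the minima at the two ends of the path at B3LYP-D3(BJ)/def2-SVP in the gas phase. The calculation finds a -38.5 kcal/mol reaction energy in electronic energy between the reactant and the product, each at its lowest located minimum at ωB97M-V/def2-TZVP//B3LYP-D3(BJ)/def2-SVP in the gas phase. The blind forecast of -27.0 kcal/mol for the reaction energy in electronic energy between the reactant and the product, each at its lowest located minimum at ωB97M-V/def2-TZVP//B3LYP-D3(BJ)/def2-SVP in the gas phase was 11.5 kcal/mol too high.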